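Two bonds have to be made and two have to be broken in `[BH3-:9][NH3+:7].C/[N:5]=[CH:3]/c1ccoc1>>[BH2:9][NH2:7].C[NH:5][CH2:3]c1ccoc1`. H7-N5 and H9-C3 are the bonds that form. H7-N7 and B9-H9 are the bonds that break.

As drawn, from left to right, this step is a transfer of two hydrogens from an amine borane to an imine.

Which molecule supplies which hydrogen? The amine borane `[BH3-:9][NH3+:7]` has B9 joined to N7. B9 carries H9 and two further hydrogens, and N7 carries H7 and two further hydrogens. The drawing puts a negative formal charge on B9 and a positive one on N7. Apart from these hydrogens and each other, the two atoms bear nothing. So one hydrogen comes from each end of the same boron-nitrogen unit, H9 from the boron and H7 from the nitrogen.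

What stands at the receiving atoms? The imine `C/[N:5]=[CH:3]/c1ccoc1` has C3 and N5 joined, and in this molecule C3-N5 is drawn as a double bond. N5 bears a methyl group and carries no hydrogen. C3 bears one hydrogen and a furan ring.

What kind of ring is that? The furan ring has five atoms, four carbons and one oxygen. The ring carbon bound to C3 has two ring carbons as its neighbours, and the ring oxygen sits one atom further round.

Where does each hydrogen end up? H7 passes from N7 to N5, from one nitrogen to another. H9 passes from B9 to C3, from boron to carbon. Each atom of the imine's double bond thus receives one hydrogen.

What becomes of the imine? C3-N5 drops to a single bond. The product `C[NH:5][CH2:3]c1ccoc1` is an amine: N5 now bears the methyl group, the former H7 and C3, while C3 bears the former H9, the hydrogen it already had, the furan ring and N5. The furan ring and the methyl group appear unchanged on the right of the arrow.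

What remains of the amine borane? The product `[BH2:9][NH2:7]` has B9 and N7 with two hydrogens each, and both atoms are drawn neutral. B9-N7 is drawn as a single bond on both sides of the arrow.

Energies are electronic, at B3LYP-D3(BJ)/def2-SVP in the gas phase, counted from the complex of the two partners; how far a bond has come means the share made of its change in Wiberg bond order between the path's two ends. The barrier comes to 19.0 kcal/mol, the reaction energy to -17.8 kcal/mol. The saddle point in numbers: H7-N5 1.26 Å (bond order 0.47), H9-C3 1.66 Å (bond order 0.25), H7-N7 1.32 Å (bond order 0.43) and B9-H9 1.33 Å (bond order 0.67). 38%: so far, on the mean, the four forming and breaking bonds have come at the saddle point; over 36 steps of the class, computed alike, the median is 38%, and the middle eight tenths run from 36% to 41%: this step lies inside that span. Of these steps the half with a reaction energy of -19.1 kcal/mol or under has its saddle points at a median of 38%, the other half at 38%: in this class the two halves do not part clearly; this step is of the less downhill half. Its class beside two others computed alike, in the order of their median reaction energies; each gives that median and the median of how far the bonds have come at the saddle points: 123 steps of the kind a 1,3-dipolar cycloaddition of an azomethine ylide to an alkyne: -67.2 kcal/mol, 21%; this step's own class, 36 steps: -19.1 kcal/mol, 38%; 158 steps of the kind a loss of carbon monoxide from a furan-2,3-dione to an alpha-oxoketene: +18.8 kcal/mol, 69%.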